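The first thought on seeing `CC[N:7]=[N+:9]=[N-:2].N#C[C:1](C#N)=[CH2:3]>>CC[N:7]1[N:9]=[N:2][C:1](C#N)(C#N)[CH2:3]1` would go to the two cyano groups on C1. As drawn, from left to right, this step is a 1,3-dipolar cycloaddition of an azide to an alkene. Partner A is `CC[N:7]=[N+:9]=[N-:2]`, which bears N2, N7 and N9, and partner B is `[CH2:3]=[C:1](C#N)C#N`, which bears C1 and C3. In partner A, N7 carries the ethyl group, N9 is the central nitrogen with the formal plus charge, and N2 is the terminal nitrogen with the formal minus charge. In partner B, C1 carries both cyano groups and C3 is the methylene end. The drawing joins N7 to C3 and N2 to C1, and these two new bonds close a five-membered ring made of N7, N9, N2, C1 and C3. N7-N9 drops to a single bond, and C3-C1 drops to a single bond as well. The product keeps the ethyl group on N7, and C1 ends up bonded to N2, C3 and the two cyano carbons. The formal charges of the azide are gone from the drawn ring.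

The forecaster reasoned, mistakenly, that the cyano groups would make C1 the electron-poor carbon, when in fact they make the far carbon, C3, the electrophilic one. It reasoned that the terminal nitrogen N2 would be held back on its approach to C1 by those groups and by the charge distribution. The forecaster thought that the methylene end C3 would meet no such hindrance. From this the forecaster concluded that N7-C3 should be the shorter forming bond at the transition state and that N2-C1 should be the longer one. It guessed one definite length for each of the two. The forecaster pictured a central transition state, roughly midway between the two ends of the path. The forecaster judged azides to be relatively poor dipoles. It reasoned that the two cyano groups should lower the barrier. It reasoned as well that bringing two molecules together should carry an entropic cost in a free energy counted from separated species. The forecaster concluded with one figure for that barrier.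

In the calculation, the path has a single stage. The optimised saddle point has N7-C3 measuring 1.90 Å at the transition state. The forecast of 2.10 Å for N7-C3 came out 0.20 Å too long. The second new bond appears there as N2-C1 measuring 2.47 Å. The forecast of 2.35 Å for N2-C1 came out 0.12 Å too short, which counts as a hit. The finished ring has N7-C3 measuring 1.46 Å at the product end of the path and N2-C1 measuring 1.54 Å.

How far have the two new bonds come at the saddle point? For that question, the bond orders are of Wiberg's kind, in the IAO basis and the charges are IAO charges, at B3LYP-D3(BJ)/def2-SVP. The structure carries a bond order of 0.48 for N7-C3 at the transition state and a bond order of 0.21 for N2-C1. Alongside them stand a bond order of 1.39 for N7-N9, a bond order of 1.38 for C3-C1 and a bond order of 2.23 for N9-N2. N7-C3 stands at 48% of its change in bond order, and N2-C1 stands at 23% of its change in bond order. On average the two forming bonds stand at 36% of their change in bond order. The blind forecast that the transition state would be central does not hold: the saddle point is early. As to the sequence along the path, along the path N7-C3 changes before N2-C1.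

Next comes the charge. Partner A has given up 0.20 e of charge at the transition state, and partner B has taken up 0.20 e of charge at the transition state. Atom by atom, the path runs from N7 with a charge of -0.30 e at the reactant end of the path to N7 with a charge of -0.15 e at the transition state. On the alkene side it runs from C1 with a charge of -0.06 e at the reactant end of the path to C1 with a charge of -0.14 e at the transition state.

Now to the energies: here the level is ωB97M-V/def2-TZVP//B3LYP-D3(BJ)/def2-SVP in the gas phase, energies are told in free energy (low modes after Grimme, 1 atm) and a barrier is measured from the separated molecules, save where something else is named. Among the frontier orbitals stand the HOMO of partner A at -7.0 eV at B3LYP-D3(BJ)/def2-SVP and the LUMO of partner B at -3.0 eV at B3LYP-D3(BJ)/def2-SVP. The gap from the HOMO of partner B to the LUMO of partner A at B3LYP-D3(BJ)/def2-SVP, 7.9 eV, is larger than the gap from the HOMO of partner A to the LUMO of partner B at B3LYP-D3(BJ)/def2-SVP, 4.0 eV. Deforming the two molecules into their shapes at the saddle point has its price, and the electronic distortion energy of partner B at B3LYP-D3(BJ)/def2-SVP in the gas phase, 8.8 kcal/mol, is smaller than that of partner A, 14.8 kcal/mol. The 14.8 kcal/mol of electronic energy to distort partner A, the 8.8 kcal/mol of electronic energy to distort partner B and the electronic interaction energy of -16.2 kcal/mol between them add up to the barrier of 7.4 kcal/mol in electronic energy above the separated molecules at B3LYP-D3(BJ)/def2-SVP in the gas phase. Across the whole step, the calculation arrives at a reaction energy that comes to -6.3 kcal/mol between the separate, relaxed molecules of the two sides, in free energy (low modes after Grimme, 1 atm) at ωB97M-V/def2-TZVP//B3LYP-D3(BJ)/def2-SVP in the gas phase. For the climb to the saddle point, the computed step has a barrier that comes to 25.8 kcal/mol above the separated molecules, in free energy (low modes after Grimme, 1 atm) at ωB97M-V/def2-TZVP//B3LYP-D3(BJ)/def2-SVP in the gas phase. The blind forecast of 23.0 kcal/mol for the barrier in free energy (low modes after Grimme, 1 atm) above the separated molecules at ωB97M-V/def2-TZVP//B3LYP-D3(BJ)/def2-SVP in the gas phase came out 2.8 kcal/mol too low.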